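Two partners meet in this case, and the groups next to their reacting atoms can be read directly from the drawings. The diazo compound `COC(=O)[C:2](S(C)(=O)=O)=[N+:9]=[N-:5]` has C2 as its diazo carbon, and this carbon bears a methyl ester group and a methylsulfonyl group and no hydrogen. Bonded to C2 is N9, the inner nitrogen with the formal positive charge, and beyond it stands N5, the terminal nitrogen with the formal negative charge. The alkyne `CC(=O)[C:8]#[CH:6]` has a terminal triple bond: C6 bears a hydrogen, and C8 bears an acetyl group. The reaction as drawn is `COC(=O)[C:2](S(C)(=O)=O)=[N+:9]=[N-:5].CC(=O)[C:8]#[CH:6]>>COC(=O)[C@:2]1(S(C)(=O)=O)[N:9]=[N:5][CH:6]=[C:8]1C(C)=O`.

The labels show how the ends of the two partners pair up. C2, the carbon with the ester and sulfonyl groups, is joined to C8, the alkyne carbon with the acetyl group. N5 is joined to C6, the alkyne carbon with the hydrogen. Both new bonds, C2-C8 and N5-C6, form in the same step, and at the saddle point the reacting atoms form a ring of five atoms.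

The product `COC(=O)[C@:2]1(S(C)(=O)=O)[N:9]=[N:5][CH:6]=[C:8]1C(C)=O` holds a ring of five atoms, closed through two carbons of the alkyne, two nitrogens and the former diazo carbon. C2 is now a stereocentre with four bonds to atoms other than hydrogen: N9, C8, the ester carbon and the sulfur. C8 keeps its acetyl group and C6 its hydrogen, with a double bond between them. The formal charges of the diazo unit are gone, and every atom of both partners stands in the product. How high is the barrier of this step?

Each number in a solvent rests on single points at the gas-phase geometries, in electronic energy at B3LYP-D3(BJ)/def2-SVP, and is set against the gas phase; the barrier is counted from the complex of the two partners; up to 0.5 kcal/mol counts as about the same. For this saddle point the calculation finds a barrier of 22.1 kcal/mol in the gas phase. The conductor-like model lowers the barrier by 0.6 kcal/mol in acetonitrile and lowers it by 0.2 kcal/mol in toluene: the second counts as about the same as in the gas phase. SMD lowers the barrier by 1.0 kcal/mol in acetonitrile and lowers it by 0.4 kcal/mol in toluene: the second counts as about the same as in the gas phase. Which of the two continuum models is used, the conductor-like one or SMD, moves the barrier by no more than 0.5 kcal/mol for either solvent. The charges are IAO charges. The labelled atoms are the diazo carbon C2, the nitrogens N9 and N5, and the alkyne carbons C8 and C6; at them C2-C8 and N5-C6 form, C2-N9 drops to a single bond, C8-C6 goes from a triple to a double bond, and N9-N5 is drawn as a double bond on both sides. The labelled atoms bear 0.22 e less charge, whatever its sign, at the transition state than at the reactant end of the path. In every 100 steps computed alike whose labelled atoms bear over 0.10 e less charge, signs aside, at the transition state, acetonitrile in the conductor-like model lowers the barrier in 31, raises it in 34 and leaves it about the same in 35: this step belongs to the 31 with the lower barrier; in SMD acetonitrile lowers this step's barrier.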